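Start with what you can read off the drawing: `O=[N+]([O-])/[CH:1]=[CH:5]/[CH:3]=[CH2:2].N#C[C:7]#[CH:8]>>N#C[C:7]1=[CH:8][CH2:2][CH:3]=[CH:5][C@H:1]1[N+](=O)[O-]`. A nitro group sits on C1, one end of the chain C1, C5, C3, C2, and the other end, C2, is a bare methylene. In the alkyne, a cyano group sits on C7, and C8 carries only a hydrogen.

As drawn, from left to right, this step is a Diels-Alder reaction with an alkyne as the dienophile.

Which bonds must change? Two bonds form, C2-C8 and C1-C7, and the product has a six-membered ring. C3-C5 rises to a double bond, while C2-C3 and C5-C1 each drop to a single bond and C7-C8 drops from a triple to a double bond.

What would you guess from the structures alone? The forecaster reasoned that the nitro group and the cyano group would each pull electron density out of their partner, leaving both electron-poor. It reasoned that this mismatch should leave neither frontier orbital interaction favourable. The barrier should therefore sit above that of a plain diene with a plain alkyne. The forecaster argued that trading pi bonds for new single bonds should run strongly downhill. The forecaster mistakenly took the cyano group to gain conjugation, though it is already conjugated with the alkyne, and judged the nitro group's lost conjugation and this supposed gain to be roughly a wash.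

How high is the saddle point, then? Unless something else is named, an energy here is an electronic energy at ωB97M-V/def2-TZVP on geometries from B3LYP-D3(BJ)/def2-SVP in the gas phase and a barrier is counted from the separated molecules. The calculation gives the step a barrier of 22.7 kcal/mol at ωB97M-V/def2-TZVP//B3LYP-D3(BJ)/def2-SVP in the gas phase, in electronic energy, above the separated molecules. The blind forecast of 25.0 kcal/mol for the barrier in electronic energy above the separated molecules at ωB97M-V/def2-TZVP//B3LYP-D3(BJ)/def2-SVP in the gas phase lies 2.3 kcal/mol over the calculated value.

What happens once the nuclei vibrate? Zero-point energy brings a barrier of 23.6 kcal/mol at ωB97M-V/def2-TZVP//B3LYP-D3(BJ)/def2-SVP in the gas phase, in electronic energy with zero-point energy, above the separated molecules. Next comes enthalpy, with a barrier of 22.8 kcal/mol at ωB97M-V/def2-TZVP//B3LYP-D3(BJ)/def2-SVP in the gas phase, in enthalpy, above the separated molecules. Harmonic free energy then gives a barrier of 34.9 kcal/mol at ωB97M-V/def2-TZVP//B3LYP-D3(BJ)/def2-SVP in the gas phase, in free energy (harmonic, 1 atm), above the separated molecules.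

What is the treatment of low modes after Grimme? Each vibration's entropy is set between that of a harmonic oscillator and that of a free rotor, the softer the vibration the closer to the rotor, while zero-point energy and enthalpy stay harmonic. This treatment gives a barrier of 35.3 kcal/mol at ωB97M-V/def2-TZVP//B3LYP-D3(BJ)/def2-SVP in the gas phase, in free energy (low modes after Grimme, 1 atm), above the separated molecules.

Now change the standard state. The harmonic treatment then gives a barrier of 33.0 kcal/mol at ωB97M-V/def2-TZVP//B3LYP-D3(BJ)/def2-SVP in the gas phase, in free energy (harmonic, 1 M), above the separated molecules. The Grimme treatment at that standard state gives a barrier of 33.5 kcal/mol at ωB97M-V/def2-TZVP//B3LYP-D3(BJ)/def2-SVP in the gas phase, in free energy (low modes after Grimme, 1 M), above the separated molecules.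

Where does the step lead? The step has a reaction energy of -66.8 kcal/mol at ωB97M-V/def2-TZVP//B3LYP-D3(BJ)/def2-SVP in the gas phase, in electronic energy, between the minima at the two ends of the path. The path also shows a reaction energy of -65.3 kcal/mol at B3LYP-D3(BJ)/def2-SVP in the gas phase, in electronic energy, between the minima at the two ends of the path. The step also has a reaction energy of -65.2 kcal/mol at ωB97M-V/def2-TZVP//B3LYP-D3(BJ)/def2-SVP in the gas phase, in electronic energy, between the separate, relaxed molecules of the two sides. The blind forecast of -50.0 kcal/mol for the reaction energy in electronic energy between the separate, relaxed molecules of the two sides at ωB97M-V/def2-TZVP//B3LYP-D3(BJ)/def2-SVP in the gas phase lies 15.2 kcal/mol over the calculated value.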